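In `FC(F)(F)O/[CH:4]=[CH:1]/[O:9][CH2:6][CH:7]=[CH2:2]` an oxygen, O9, links a vinyl unit, C4 and C1, to an allyl unit, C6, C7 and C2. C4 carries a trifluoromethoxy group and one hydrogen; C2 is a methylene end. The drawn product `FC(F)(F)O[C@H:4]([CH2:2][CH:7]=[CH2:6])[CH:1]=[O:9]` shows what must happen. C4-C2 forms and O9-C6 breaks. C1-O9 rises to a double bond, as does C6-C7. C4-C1 drops to a single bond, and so does C7-C2. The reacting atoms make a ring of six atoms at the transition state, in the boat shape.

How far down does the step lead? The forecaster reasoned that trading a carbon-carbon double bond for a carbonyl group should supply the driving force. It thought that the loss of the vinyl ether's conjugation would take some of this back, and that the electronegative groups next to the aldehyde would cost the product something as well. The fluorines were expected to blunt the oxygen's donation.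

How high is the climb? The forecaster reasoned that the chair path of the unsubstituted parent should serve as the starting value. It expected the boat to pay an ordinary penalty on top, from eclipsing along the forming ring and from poorer overlap of the two fragments.

Before any energy, the convention: the level is ωB97M-V/def2-TZVP//B3LYP-D3(BJ)/def2-SVP in the gas phase and the energies are given in electronic energy, unless something else is named; a barrier is counted from the reactant at its lowest located minimum. The saddle point stands at a barrier in electronic energy above the reactant at its lowest located minimum at ωB97M-V/def2-TZVP//B3LYP-D3(BJ)/def2-SVP in the gas phase that comes to 37.4 kcal/mol. On the height, the blind forecast of 33.0 kcal/mol for the barrier in electronic energy above the reactant at its lowest located minimum at ωB97M-V/def2-TZVP//B3LYP-D3(BJ)/def2-SVP in the gas phase came out 4.4 kcal/mol too low. The two sides are separated by a reaction energy in electronic energy between the separate, relaxed molecules of the two sides at ωB97M-V/def2-TZVP//B3LYP-D3(BJ)/def2-SVP in the gas phase that comes to -20.3 kcal/mol. The blind forecast of -16.0 kcal/mol for the reaction energy in electronic energy between the separate, relaxed molecules of the two sides at ωB97M-V/def2-TZVP//B3LYP-D3(BJ)/def2-SVP in the gas phase came out 4.3 kcal/mol too high.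

What does the kind of energy do to this number? With vibrations included, going from electronic energy to electronic energy with zero-point energy at B3LYP-D3(BJ)/def2-SVP in the gas phase lowers the barrier, counted from the reactant at its lowest located minimum, by 1.6 kcal/mol. As for the enthalpy, going from electronic energy to enthalpy at B3LYP-D3(BJ)/def2-SVP in the gas phase lowers the barrier, counted from the reactant at its lowest located minimum, by 2.0 kcal/mol. For the harmonic free energy, going from electronic energy to free energy (harmonic, 1 atm) at B3LYP-D3(BJ)/def2-SVP in the gas phase moves the barrier, counted from the reactant at its lowest located minimum, by 0.2 kcal/mol, which counts as about the same. The other treatment of the low modes yields a barrier in free energy (low modes after Grimme, 1 atm) above the reactant at its lowest located minimum at ωB97M-V/def2-TZVP//B3LYP-D3(BJ)/def2-SVP in the gas phase that comes to 36.6 kcal/mol. The standard state of a free energy for a dissolved species is a fixed concentration of one mole per litre in place of a fixed gas pressure. Quoted that way, the calculation has a barrier in free energy (low modes after Grimme, 1 M) above the reactant at its lowest located minimum at ωB97M-V/def2-TZVP//B3LYP-D3(BJ)/def2-SVP in the gas phase that comes to 36.6 kcal/mol.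

What do other levels give? Side by side, keeping the structures of the saddle point and of the minima on both sides as B3LYP-D3(BJ)/def2-SVP gave them, the barrier in electronic energy above the reactant at its lowest located minimum in the gas phase is 30.3 kcal/mol at B3LYP-D3(BJ)/def2-SVP, 38.6 kcal/mol at M06-2X/def2-TZVP, 34.1 kcal/mol at PBE0-D3(BJ)/def2-SVP and 37.4 kcal/mol at ωB97M-V/def2-TZVP. Against the geometry's own level, going from B3LYP-D3(BJ)/def2-SVP to M06-2X/def2-TZVP//B3LYP-D3(BJ)/def2-SVP, in electronic energy in the gas phase, raises the barrier, counted from the reactant at its lowest located minimum, by 8.3 kcal/mol. Likewise, going from B3LYP-D3(BJ)/def2-SVP to PBE0-D3(BJ)/def2-SVP//B3LYP-D3(BJ)/def2-SVP, in electronic energy in the gas phase, raises the barrier, counted from the reactant at its lowest located minimum, by 3.8 kcal/mol.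

And a surrounding medium? For acetonitrile, going from the gas phase to the SMD (solvation model based on density) continuum model of acetonitrile at B3LYP-D3(BJ)/def2-SVP, in electronic energy, moves the barrier, counted from the reactant at its lowest located minimum, by 0.7 kcal/mol, which counts as about the same. For toluene, going from the gas phase to the SMD (solvation model based on density) continuum model of toluene at B3LYP-D3(BJ)/def2-SVP, in electronic energy, moves the barrier, counted from the reactant at its lowest located minimum, by 0.6 kcal/mol, which counts as about the same.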